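Both members share one carbon chain, drawn for the hydrogen member as `N/[CH:1]=[C:6](\N)[CH:9]=[CH2:7]` and for the hydroxy member as `N/[C:1](O)=[C:6](\N)[CH:9]=[CH2:7]`. C1 and C7 are the two ends of the chain, and C6 and C9 lie between them. C1 bears an amino group in both members, and C6 bears another. The one position that varies is the remaining place on C1, which holds a hydrogen atom in one case and a hydroxy group in the other. The changed group therefore sits directly on an atom that gains a bond. The new bond C1-C7 forms and closes a four-membered carbon ring, as in `NC1=CC[C@@H]1N` and `NC1=CC[C@@]1(N)O`.

The forecaster reasoned that the amino group on C1 would turn outward during the closure, and that the varied group would then turn inward, toward the approaching methylene end. It reasoned that an inward hydrogen atom should be of no consequence. An inward hydroxy group was expected to be pressed against C7, and its lone pairs were expected to interact unfavourably with the electron density gathering between the two ends. The forecaster argued also that the oxygen lone pair would stabilise the open chain through conjugation, and that this would be given up as C1 becomes tetrahedral. The forecaster expected the hydrogen member to have the lower barrier.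

As a convention for the energies, what follows is electronic energy at ωB97M-V/def2-TZVP on geometries from B3LYP-D3(BJ)/def2-SVP in the gas phase wherever nothing else is named, with each barrier counted from the minimum at the reactant end of the path. On the order of the two barriers, the blind forecast that the hydrogen member would have the lower barrier holds: the barrier in electronic energy above the minimum at the reactant end of the path at ωB97M-V/def2-TZVP//B3LYP-D3(BJ)/def2-SVP in the gas phase for the hydroxy member, 41.1 kcal/mol, is higher than that for the hydrogen member, 34.2 kcal/mol. In the calculation, the barrier in electronic energy above the minimum at the reactant end of the path at ωB97M-V/def2-TZVP//B3LYP-D3(BJ)/def2-SVP in the gas phase of the hydroxy member lies 6.9 kcal/mol above that of the hydrogen member. Concerning the size of that separation, the blind forecast of 6.0 kcal/mol for the gap by which the hydrogen member would lie below the other, both barriers taken in electronic energy above the minimum at the reactant end of the path at ωB97M-V/def2-TZVP//B3LYP-D3(BJ)/def2-SVP in the gas phase, came out 0.9 kcal/mol too small, which counts as a hit.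

The transition states can now be set side by side, each with its reacting atoms in a ring of four. As to where they lie on the path, the transition state is central in both members. The bond to ask about is the one that ends on the substituted carbon. In the optimised structures, C1-C7 at the transition state of the hydrogen member, 2.16 Å, is shorter than that bond at the transition state of the hydroxy member, 2.23 Å. For the electron distribution, the charges are IAO charges and the bond orders are of Wiberg's kind, in the IAO basis, at B3LYP-D3(BJ)/def2-SVP. On the carbon that bears the varied group, the charge on C1 at the transition state of the hydrogen member, -0.05 e, is more negative than that at the transition state of the hydroxy member, 0.30 e. At the methylene end, the charge on C7 at the transition state of the hydroxy member, -0.38 e, is more negative than that at the transition state of the hydrogen member, -0.32 e. Where the step ends is a separate matter: the reaction energy in electronic energy between the minima at the two ends of the path at ωB97M-V/def2-TZVP//B3LYP-D3(BJ)/def2-SVP in the gas phase for the hydrogen member, 4.2 kcal/mol, is lower than that for the hydroxy member, 6.0 kcal/mol. How does the C1-C7 distance at the transition state go with the barrier in this pair? In this pair the lower barrier in electronic energy above the minimum at the reactant end of the path at ωB97M-V/def2-TZVP//B3LYP-D3(BJ)/def2-SVP in the gas phase goes with the shorter C1-C7 distance at the transition state.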